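Notes to self on the step `[H]/N=[CH:6]/[O:9][NH:2]C(=C)C>>[H]/N=[CH:6]/[N@H+:2](C(=C)C)[O-:9]`. Start with what sits on the reacting atoms. In the reactant `[H]/N=[CH:6]/[O:9][NH:2]C(=C)C`, N2 carries one hydrogen, the isopropenyl group and the oxygen O9. O9 is the bridge: it is bonded to N2 on one side and to C6 on the other. C6 is the carbon of the imine end, with one hydrogen of its own and a double bond to the terminal nitrogen, which also carries a hydrogen.

In the product `[H]/N=[CH:6]/[N@H+:2](C(=C)C)[O-:9]`, C6 is attached to N2 directly. O9 stays on N2 but now has that one neighbour only, and it is drawn with a formal negative charge. N2 has four substituents and a formal positive charge. Two bonds change: N2-C6 forms and C6-O9 breaks. The nitrogen-oxygen bond is drawn single on both sides. The imine carbon thus moves from the oxygen to the neighbouring nitrogen, and at the saddle point the reacting atoms N2, C6 and O9 form a ring of three atoms.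

The saddle point and the minima on both sides were optimised at B3LYP-D3(BJ)/def2-SVP; every other level is a single point on those structures. Questions to keep open while reading on. How high is the barrier for this shift? How much does the number move when the level is changed? What do the reaction energies look like across the same levels?

Convention for everything below: the level is B3LYP-D3(BJ)/def2-SVP in the gas phase and the energies are given in electronic energy, unless something else is named; a barrier is counted from the minimum at the reactant end of the path.

Barriers, with the geometry's own level at the front of the list: keeping the structures of the saddle point and of the minima on both sides as B3LYP-D3(BJ)/def2-SVP gave them, the barrier in electronic energy above the minimum at the reactant end of the path in the gas phase is 50.3 kcal/mol at B3LYP-D3(BJ)/def2-SVP, 50.7 kcal/mol at B3LYP/def2-SVP and 47.6 kcal/mol at ωB97M-V/def2-TZVP.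

Now the reaction energies, in the same order of levels. For the geometry's own level the calculation gives a reaction energy of 32.9 kcal/mol in electronic energy between the minima at the two ends of the path at B3LYP-D3(BJ)/def2-SVP in the gas phase. Next comes a reaction energy of 34.3 kcal/mol in electronic energy between the minima at the two ends of the path at B3LYP/def2-SVP//B3LYP-D3(BJ)/def2-SVP in the gas phase. The third level gives a reaction energy of 28.9 kcal/mol in electronic energy between the minima at the two ends of the path at ωB97M-V/def2-TZVP//B3LYP-D3(BJ)/def2-SVP in the gas phase.

Last, the shifts of the barrier, each level taken against the one that gave the structures. Set against B3LYP-D3(BJ)/def2-SVP, B3LYP/def2-SVP//B3LYP-D3(BJ)/def2-SVP moves the barrier, counted from the minimum at the reactant end of the path, by 0.5 kcal/mol, which counts as about the same, both in electronic energy in the gas phase. Set against B3LYP-D3(BJ)/def2-SVP, ωB97M-V/def2-TZVP//B3LYP-D3(BJ)/def2-SVP lowers the barrier, counted from the minimum at the reactant end of the path, by 2.7 kcal/mol, both in electronic energy in the gas phase.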